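Bonds to make, reading `[N-:1]=[N+:8]=[O:6].C=CCN1C(=O)[CH:5]=[CH:2]C1=O>>C=CCN1C(=O)[C@H:5]2[O:6][N:8]=[N:1][C@H:2]2C1=O`: O6-C5 and N1-C2, both new. Bonds to break outright: none, since every pair of atoms joined on the left is still joined on the right. What gives way is bond order: O6-N8 drops to a single bond and C5-C2 drops to a single bond. N1-N8 is drawn as a double bond on both sides, so the drawing alone says nothing about it.

The step drawn here, read from left to right, is a 1,3-dipolar cycloaddition of nitrous oxide to an alkene.

Now the partners, atom by atom. `[N-:1]=[N+:8]=[O:6]` is a chain of three atoms with no other groups at all: N1 at one end with a formal minus charge, N8 in the middle with a formal plus charge, O6 at the other end with no formal charge. Both of its end atoms get a new bond, and N8 gets none.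

The other partner, `C=CCN1C(=O)[CH:5]=[CH:2]C1=O`, is a maleimide. Its five-membered ring holds the ring nitrogen, two carbonyl carbons, C5 and C2. Note to self: C5 and C2 each carry one hydrogen, and each sits directly next to a carbonyl group, C5 beside one and C2 beside the other. The ring nitrogen carries an allyl group. That group brings a second carbon-carbon double bond into the molecule, and it is drawn untouched in the product. Ring and substituent as drawn give the two alkene carbons the same surroundings, so the labels only tell me which end of the chain goes where: O6 to C5, N1 to C2.

Product side: `C=CCN1C(=O)[C@H:5]2[O:6][N:8]=[N:1][C@H:2]2C1=O`. O6 now links C5 and N8, N8 is double-bonded to N1, and N1 links to C2. That closes a new five-membered ring of O6, N8, N1, C2 and C5, which shares C5-C2 with the old maleimide ring, so the product has two fused rings. The formal charges are gone. C5 and C2 keep their hydrogens and their carbonyl neighbours, and each is now a stereocentre as drawn. The allyl group stays where it was, on the ring nitrogen.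

On the way there, at the saddle point, the reacting atoms form a ring of five atoms.

Energies are electronic, at B3LYP-D3(BJ)/def2-SVP in the gas phase, counted from the complex of the two partners; how far a bond has come means the share made of its change in Wiberg bond order between the path's two ends. The barrier comes to 29.1 kcal/mol, the reaction energy to +1.5 kcal/mol. The saddle point in numbers: O6-C5 2.03 Å (bond order 0.36) and N1-C2 1.98 Å (bond order 0.45). There the two forming bonds have come 43% of their way on the mean; in its class, 71 steps computed alike, the median is 42% and eight of ten lie between 39% and 46%: this step lies inside that span. Up to a reaction energy of +0.9 kcal/mol, their median, these steps make up the half with the lower reaction energies, with saddle points at a median of 40%; the other half at 44%: in this class the bonds have come less far at the saddle points of the steps with the lower reaction energies; this step is of the half with the higher reaction energies. Three classes, computed alike and ordered by their median reaction energies, each with that median and, behind it, the median of how far the bonds have come at its saddle points: 223 steps of the kind a 1,3-dipolar cycloaddition of a nitrone to an alkyne: -43.3 kcal/mol, 31%; 614 steps of the kind a hetero-Diels-Alder reaction of a diene with a heterodienophile: -15.4 kcal/mol, 43%; this step's own class, 71 steps: +0.9 kcal/mol, 42%. For steps of this kind the more reliable ωB97M-V/def2-TZVP puts the reaction energy about 6 kcal/mol lower than B3LYP-D3(BJ)/def2-SVP does, which would make it about -4 kcal/mol for this step. In electronic energy the step is therefore downhill, not uphill. At ωB97M-V/def2-TZVP the median reaction energy for this step's class would be about -5 kcal/mol in place of +0.9 kcal/mol, so over half of the steps counted for it are downhill, not uphill.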